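`c1ccc([C@H:5]([CH:7]=[CH2:6])[O:4][C:9]#[N:2])nc1`

C5 is the carbon to look at. It holds four different groups: a hydrogen, the oxygen O4 of a cyanate group, a pyridine ring joined through the carbon beside the ring nitrogen, and a vinyl group made of C7 and C6. In the cyanate group, O4 is singly bonded to C9 and C9 is triply bonded to N2. C7 carries one hydrogen and is double-bonded to the terminal methylene carbon C6. Counting along the chain from N2 through C9, O4, C5 and C7 to C6 gives six atoms, and a bond between N2 and C6 closes them into a ring.

Which bonds change? N2-C6 forms and O4-C5 breaks: one bond is made and one is lost. C5-C7 rises to a double bond while C7-C6 drops to a single bond. In the cyanate group, C9-O4 rises to a double bond and N2-C9 drops from a triple to a double bond. The cyanate has become an isocyanate, and the alkene now stands next to the pyridine ring.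

What separates the two paths? The list of changing bonds is the same for both, and at each transition state the reacting atoms form a ring of six atoms. The paths go by the name of the alkene they deliver. The E-alkene path is `c1ccc([C@H:5]([CH:7]=[CH2:6])[O:4][C:9]#[N:2])nc1>>c1ccc(/[CH:5]=[CH:7]/[CH2:6][N:2]=[C:9]=[O:4])nc1`, and the Z-alkene path is `c1ccc([C@@H:5]([CH:7]=[CH2:6])[O:4][C:9]#[N:2])nc1>>c1ccc(/[CH:5]=[CH:7]\[CH2:6][N:2]=[C:9]=[O:4])nc1`. The reactants in these drawings are mirror images, and either enantiomer can take either path. The pyridine ring and the methylene group bearing the nitrogen stand on opposite sides of C5-C7 in the E-alkene and on the same side in the Z-alkene.

What might one expect from the structures alone? One would expect the difference to lie in how the pyridine ring on C5 is placed in the forming ring. The forecaster pictured the pyridine ring as pseudoequatorial on the way to the E-alkene and pseudoaxial on the way to the Z-alkene. A pseudoaxial ring should be pushed toward O4, C9 and N2 and, the forecaster mistakenly thought, toward the hydrogen on C7, though such a ring in fact points away from that hydrogen. The forecaster reasoned that a ring opposite the methylene group should conjugate more freely with the emerging C5-C7 double bond. The forecaster expected that the E-alkene path would have the lower barrier, and that the flat shape of the ring would limit the gap between the two barriers.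

For the energies, barriers are counted from the reactant at its lowest located minimum; unless something else is named they are given in electronic energy, in the gas phase, at ωB97M-V/def2-TZVP//B3LYP-D3(BJ)/def2-SVP. The blind forecast that the E-alkene path would have the lower barrier holds: the barrier in electronic energy above the reactant at its lowest located minimum at ωB97M-V/def2-TZVP//B3LYP-D3(BJ)/def2-SVP in the gas phase on the E-alkene path, 15.3 kcal/mol, is lower than that on the Z-alkene path, 18.6 kcal/mol. The blind forecast of 2.5 kcal/mol for the gap by which the E-alkene path would lie below the other, both barriers taken in electronic energy above the reactant at its lowest located minimum at ωB97M-V/def2-TZVP//B3LYP-D3(BJ)/def2-SVP in the gas phase, came out 0.8 kcal/mol too small, which counts as a hit.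

Which path does the calculation put in front? The E-alkene path is favoured over the Z-alkene path, of the paths computed. Put as one gap, the barrier in electronic energy above the reactant at its lowest located minimum at ωB97M-V/def2-TZVP//B3LYP-D3(BJ)/def2-SVP in the gas phase of the Z-alkene path lies 3.3 kcal/mol above that of the E-alkene path.

How far has each path come at its transition state? Bond orders are Wiberg bond orders in the IAO basis, at B3LYP-D3(BJ)/def2-SVP. The transition state is early in both paths.

Next come the two bonds drawn as made and lost, N2-C6 and O4-C5. At the E-alkene transition state, N2-C6 is less advanced than O4-C5, and O4-C5 is further along than N2-C6 at the Z-alkene transition state. Set side by side, the two paths are about the same in the mean share of their change in bond order that the two forming and breaking bonds have made, the share of its change in bond order that N2-C6 has made, the share of its change in bond order that O4-C5 has made and the synchronicity, all at the transition state.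

Each path ends in an isocyanate, and the reaction energy in electronic energy between the separate, relaxed molecules of the two sides at ωB97M-V/def2-TZVP//B3LYP-D3(BJ)/def2-SVP in the gas phase on the E-alkene path, -29.9 kcal/mol, and that on the Z-alkene path, -29.0 kcal/mol, are about the same.

For the method that supplied the geometries, the barrier in electronic energy above the reactant at its lowest located minimum at B3LYP-D3(BJ)/def2-SVP in the gas phase on the E-alkene path, 9.4 kcal/mol, is lower than that on the Z-alkene path, 11.7 kcal/mol.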